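What barrier, which lengths of the two partial bonds and which position of the transition state belong to the step `C=[C:2](C)[C:8](C)(O)[C:6](N)=[O:3]>>C=[C:2](C)[O:3]/[C:6](N)=[C:8](\C)O`?

On seeing the structures, the forecaster pictured C2 sliding across from C8 to the amide oxygen O3. As drawn, C8 carries a methyl group, a hydroxyl group, the amide carbon C6 and the alkene carbon C2, and C2 bears a methyl group and a terminal methylene. C2-O3 forms and C8-C2 breaks. C6-O3 drops to a single bond and C6-C8 rises to a double bond. The reacting atoms C2, C8, C6 and O3 make up a ring of four atoms at the transition state.

The forecaster reasoned that a thermal shift through such a four-center array should be symmetry-disfavored. It expected a transition state of partly diradical or zwitterionic character and a high barrier. The forecaster thought that the hydroxyl-bearing C8 and the amide nitrogen on C6 would stabilize positive or radical character as the C8-C2 bond loosened. It expected C2 to spread charge or spin over its alkene. The forecaster judged the amide oxygen to be a reasonable nucleophilic terminus. It still concluded that these groups would help only modestly and that the four-membered ring could not relax its awkward geometry.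

For the distances, the forecaster assumed that both partial bonds would be long and of similar extent. It reasoned that one bond should be about as far along in breaking as the other in forming. The forecaster judged the two ends of the step to be comparable in energy. It concluded that the transition state should lie midway, in a central position.

Now to the calculation. Energies are given in electronic energy at M06-2X/def2-TZVP//B3LYP-D3(BJ)/def2-SVP in the gas phase, unless something else is named, and a barrier is counted from the minimum at the reactant end of the path. The height of the step comes first. The calculation gives a barrier in electronic energy above the minimum at the reactant end of the path at M06-2X/def2-TZVP//B3LYP-D3(BJ)/def2-SVP in the gas phase that comes to 87.4 kcal/mol. The blind forecast of 58.0 kcal/mol for the barrier in electronic energy above the minimum at the reactant end of the path at M06-2X/def2-TZVP//B3LYP-D3(BJ)/def2-SVP in the gas phase lies 29.4 kcal/mol under the calculated value. Between the two ends of the step stands a reaction energy in electronic energy between the minima at the two ends of the path at M06-2X/def2-TZVP//B3LYP-D3(BJ)/def2-SVP in the gas phase that comes to 32.6 kcal/mol. At this level the step runs further uphill than the forecaster expected when it judged the two ends comparable in energy.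

The geometry comes next, beginning with the breaking bond. The optimised structures have C8-C2 at 1.53 Å at the reactant end of the path and C8-C2 at 2.05 Å at the transition state. The forecast of 2.15 Å for C8-C2 is 0.10 Å longer than the calculated value and counts as a hit. The forming bond appears in the product with C2-O3 at 1.38 Å at the product end of the path, and the saddle point has C2-O3 at 1.70 Å at the transition state. The forecast of 2.05 Å for C2-O3 is 0.35 Å longer than the calculated value.

How far have the bonds come at the saddle point? Here the charges are IAO charges and the bond orders are of Wiberg's kind, in the IAO basis, at B3LYP-D3(BJ)/def2-SVP. The two bonds that form and break appear as C2-O3 with a bond order of 0.57 at the transition state and C8-C2 with a bond order of 0.44. The two bonds of the amide carbon appear as C6-C8 with a bond order of 1.13 and C6-O3 with a bond order of 1.31. C2-O3 stands at 56% of its change in bond order, and C8-C2 stands at 55% of its change in bond order. On average the two forming and breaking bonds stand at 56% of their change in bond order. C2-O3 and C8-C2 are about equally far along at the transition state, and the step has a synchronicity of 0.99 at the transition state. The path runs in one stage. As to the position of the saddle point on the path, the blind forecast that the transition state would be central holds: this is a central transition state.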